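Start with the drawing. The diazo compound is `COC(=O)[C:1](C)=[N+:6]=[N-:7]`. C1 carries a methyl group and an ester group, and a double bond joins it to N6. N6 bears a positive formal charge, and N7, at the end of the chain, bears a negative one. The alkyne is `COCC[C:2]#[CH:4]`. C4 is the terminal carbon and carries one hydrogen. C2 carries the chain: two methylene groups, then an oxygen, then a methyl group. A triple bond joins C2 and C4. The product is `COCC[C:2]1=[CH:4][C@:1](C)(C(=O)OC)[N:6]=[N:7]1`. I read its ring as drawn: C1, N6, N7, C2 and C4, five atoms. The labels pair C1 with C4 and N7 with C2. Two bonds form: C1-C4 forms, and N7-C2 forms. C1-N6 drops to a single bond. C4-C2 is triple on the left and double on the right. C1 ends with four single bonds: to the methyl group, to the ester group, to N6 and to C4. The hydrogen stays on C4, and the chain stays on C2.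

Now I can name the step. The step drawn here, read from left to right, is a 1,3-dipolar cycloaddition of a diazo compound to an alkyne. I commit to that and turn to the path. Along the path the bonds change in one stage. Energies come next, and I fix their reference now. Unless something else is named, barriers are counted from the complex of the two partners and given in electronic energy, in the gas phase, at B3LYP-D3(BJ)/def2-SVP. Bonds need a measure too. The bond orders are of Wiberg's kind, in the IAO basis.

I take the saddle point next. Where does the transition state lie? The transition state lies at 32% of the stretch of the path in which the bonds change. Is that early or late? Early or late is judged here by the bond orders: on average the two forming bonds have come 28% of their way at the transition state (early under 40%, late over 60%), which makes it early; the place on the way, in per cent of the stretch, is a second measure. How high is the climb to it? The calculation finds a barrier of 20.2 kcal/mol at B3LYP-D3(BJ)/def2-SVP in the gas phase, in electronic energy, above the complex of the two partners. Beside that stands a barrier of 22.0 kcal/mol at ωB97M-V/def2-TZVP//B3LYP-D3(BJ)/def2-SVP in the gas phase, in electronic energy, above the complex of the two partners.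

I note both and move on along the path. The atoms to watch are C1 with C4 and N7 with C2. 49% of the way along the stretch of the path in which the bonds change, the electronic energy at B3LYP-D3(BJ)/def2-SVP in the gas phase lies 15.1 kcal/mol above the complex of the two partners; C1-C4 measures 2.01 Å (bond order 0.56), N7-C2 measures 2.12 Å (0.49). I stay with the same pairs, C1 with C4 and N7 with C2, and go to the next point. 99% of the way along that stretch, the energy lies at -34.0 kcal/mol; C1-C4 measures 1.55 Å (bond order 0.97), N7-C2 measures 1.55 Å (0.99). From the point at 99% of that stretch the energy has 6.3 kcal/mol yet to fall to the minimum at the product end of the path. In the calculation the step has a reaction energy of -40.3 kcal/mol at B3LYP-D3(BJ)/def2-SVP in the gas phase, in electronic energy, between the minima at the two ends of the path.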